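In `C[C@H]1[C@H](C(F)(F)F)[C@H:3]2[CH:7]=[N:6][C@@H:4]1[N:1]=[N:5]2>>C[C@H]1[C@H](C(F)(F)F)[CH:3]=[CH:7][N:6]=[CH:4]1.[N:5]#[N:1]`, the bonds to be broken are C3-N5 and N1-C4; C3-C7 and C4-N6 each rises to a double bond, N6-C7 drops to a single bond, and N5-N1 rises to a triple bond.

As drawn, from left to right, this step is a retro-Diels-Alder loss of dinitrogen from the bicyclic adduct of an azine and an alkene.

The reactant is a bicycle with C3 and C4 as its bridgeheads, each carrying one hydrogen. Three bridges of two atoms each join them. One bridge is a nitrogen pair joined by a double bond, with N5 bonded to C3 and N1 bonded to C4. Another is a carbon and a nitrogen joined by a double bond, with C7 bonded to C3 and N6 bonded to C4. The third is a pair of saturated carbons: the one bonded to C3 bears the trifluoromethyl group, and the one bonded to C4 bears the methyl group. On the product side stand two molecules, and neither holds a bond between atoms that were apart in the reactant. One is dinitrogen, made of N5 and N1 alone. The other is a six-membered ring of five carbons and one nitrogen. N6 is that nitrogen, and it stands between C7 and C4.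

The geometries come from B3LYP-D3(BJ)/def2-SVP and stay the same at both levels; all energies are electronic energies in the gas phase; by reaction energy is meant the difference between the separate, relaxed molecules of the two sides. This step's reaction energy is -36.7 kcal/mol at M06-2X/def2-TZVP and -34.7 kcal/mol at ωB97M-V/def2-TZVP; the shift is +2.0 kcal/mol. Over 538 counted steps of this class, the median shift is +2.1 kcal/mol and eight of ten fall between +1.8 kcal/mol and +2.5 kcal/mol; this step, one of those counted, lies inside that span. For a further step of this class, add 2.1 kcal/mol to its reaction energy at M06-2X/def2-TZVP to estimate the one at ωB97M-V/def2-TZVP, with a margin of 0.4 kcal/mol, as far as that span reaches from the median; it is the shift's spread that the margin measures: how near either level comes to the true value is another matter. This step by the rule: -36.7 kcal/mol plus 2.1 kcal/mol comes to -34.6 kcal/mol, where ωB97M-V/def2-TZVP gives -34.7 kcal/mol, 0.1 kcal/mol away, inside the margin.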